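`O[CH:9]=[O:8].C#[C:4][C:2](C)=O`

Two bonds have to be made and one has to be broken: C9-C4 forms, C2-O8 forms and C2-C4 breaks, while C9-O8 drops to a single bond. As drawn, the reaction is `O[CH:9]=[O:8].C#[C:4][C:2](C)=O>>C#[C:4][CH:9](O)[O:8][C:2](C)=O`. One partner, `O[CH:9]=[O:8]`, offers a carbonyl group: C9 carries a hydrogen atom and a hydroxyl group besides the doubly bonded O8. The other partner, `C#[C:4][C:2](C)=O`, has C2 as a carbonyl carbon that carries a methyl group, its own doubly bonded oxygen and C4, and C4 is the inner carbon of a terminal triple bond. In the product, `C#[C:4][CH:9](O)[O:8][C:2](C)=O`, C4 stands on C9 with its triple bond still drawn in place. C2 keeps its methyl group and its doubly bonded oxygen and is now joined to O8. C9 holds four neighbours: the hydrogen atom, the hydroxyl group, O8 and C4. O8 links C9 and C2, and the drawn chain runs C2, O8, C9, C4. The hydroxyl group keeps its hydrogen atom, and as drawn no hydrogen atom changes its place. At the transition state the reacting atoms form a ring of four atoms: C9, O8, C2 and C4.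

Three questions stand open. Where on the path does the transition state lie? Do the bonds change together or one after the other? How high is the barrier?

For the numbers that answer them, the level is B3LYP-D3(BJ)/def2-SVP in the gas phase and the energies are given in electronic energy, unless something else is named; a barrier is counted from the complex of the two partners. By bond order is meant the Wiberg bond order in the IAO basis. The place to look is the ring: the distance C9-C4, the distance C2-O8 and the bond C2-C4, each with its length and bond order. 1% into the stretch of the path in which the bonds change, the electronic energy at B3LYP-D3(BJ)/def2-SVP in the gas phase stands at 20.3 kcal/mol above the complex of the two partners; C9-C4 is 2.40 Å long (bond order 0.04), C2-O8 is 2.21 Å long (0.06), C2-C4 is 1.50 Å long (0.97).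

The next place to look is the top of the energy profile. The transition state comes at 47% of the stretch of the path in which the bonds change, and judged by how far the bond changes have come, the transition state is central. What do the three bonds of the ring look like at that top? 47% into the stretch of the path in which the bonds change, the electronic energy at B3LYP-D3(BJ)/def2-SVP in the gas phase stands at 60.6 kcal/mol above the complex of the two partners; C9-C4 is 1.86 Å long (bond order 0.49), C2-O8 is 1.76 Å long (0.45), C2-C4 is 1.84 Å long (0.49). In the optimised structure of the saddle point, at the transition state, C2-C4 and C9-C4 are about equally far along. The climb to it comes out as a 60.6 kcal/mol barrier in electronic energy above the complex of the two partners at B3LYP-D3(BJ)/def2-SVP in the gas phase, with a 62.2 kcal/mol barrier in electronic energy above the complex of the two partners at ωB97M-V/def2-TZVP//B3LYP-D3(BJ)/def2-SVP in the gas phase right beside it.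

How do the bonds keep time with one another along the way? Along the path C9-C4 and C2-O8 change together, and along the path C2-C4 and C9-C4 change together. The path runs in one stage.

Beyond the saddle point, the same three bonds of the ring are the ones to read again. 74% into the stretch of the path in which the bonds change, the electronic energy at B3LYP-D3(BJ)/def2-SVP in the gas phase stands at 37.0 kcal/mol above the complex of the two partners; C9-C4 is 1.60 Å long (bond order 0.89), C2-O8 is 1.55 Å long (0.76), C2-C4 is 2.11 Å long (0.13). The point at 74% of that stretch is not the path's end: its energy stands 39.5 kcal/mol above the minimum at the product end of the path. The path as a whole has a -2.5 kcal/mol reaction energy in electronic energy between the minima at the two ends of the path at B3LYP-D3(BJ)/def2-SVP in the gas phase.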